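Two groups stand on the reacting carbon chain as drawn, a pentafluorophenyl ring at one end and a silyl group at the other: `Fc1c(F)c(F)c(/[CH:2]=[CH:1]/[CH2:8][SiH3:4])c(F)c1F>>Fc1c(F)c(F)c([C@H:2]([CH:1]=[CH2:8])[SiH3:4])c(F)c1F`. As drawn, from left to right, this step is a 1,3-silyl shift of an allylsilane.

The reactant, `Fc1c(F)c(F)c(/[CH:2]=[CH:1]/[CH2:8][SiH3:4])c(F)c1F`, is built on a chain of three carbons, C2, C1 and C8. C2 bears the ring and one hydrogen and shares the double bond with C1, which bears one hydrogen of its own. C8 is a methylene carbon that bears Si4. The ring and C8 stand trans across the double bond. The ring is six-membered and all carbon, and each of its five free positions carries fluorine, so fluorine sits on both ring carbons next to the one attached to C2. Si4 bears three hydrogens, and C8 is its one carbon neighbour. No further substituent stands on the chain.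

Four bonds change between these labelled atoms. Si4-C8 breaks, and Si4-C2 forms, a new bond between silicon and the carbon that holds the ring. C1-C2 drops to a single bond, and C8-C1 rises to a double bond. No bond of the ring changes. In the product, `[CH2:8]=[CH:1][C@H:2]([SiH3:4])c1c(F)c(F)c(F)c(F)c1F`, C8 is the methylene end of a terminal double bond and bears no silicon, while C2 bears four different groups, the ring, one hydrogen, Si4 and C1, and is drawn with one defined configuration.

Electronic energies in the gas phase, barriers from the reactant at its lowest located minimum; both levels on geometries from B3LYP-D3(BJ)/def2-SVP. From B3LYP/def2-SVP to B3LYP-D3(BJ)/def2-SVP this step's barrier goes from 48.7 kcal/mol to 46.4 kcal/mol: by -2.3 kcal/mol. The class's own record, 138 steps computed alike: a median move of -1.6 kcal/mol, eight of ten from -2.6 kcal/mol to -0.4 kcal/mol: this step lies inside that span. For a next step of this class computed alike: add the class's median to the barrier at B3LYP/def2-SVP and allow for 1.2 kcal/mol: in eight of ten or more of these steps the sum lay that near the barrier at B3LYP-D3(BJ)/def2-SVP. On this step itself 48.7 kcal/mol with the median added gives 47.1 kcal/mol, 0.7 kcal/mol from the 46.4 kcal/mol at B3LYP-D3(BJ)/def2-SVP: within that allowance; taken as it is, the barrier at B3LYP/def2-SVP misses that at B3LYP-D3(BJ)/def2-SVP by 2.3 kcal/mol; this step is itself among the 138 steps counted.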